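The question is which bonds change in the step `C[C:9]1=[CH:3][CH2:5][C:7](Cc2ccccc2)=[CH:10][CH2:4]1>>C[c:9]1[cH:3][cH:5][c:7](Cc2ccccc2)[cH:10][cH:4]1.[H][H]`, and what barrier the calculation gives for it. The step drawn here, read from left to right, is a loss of dihydrogen from a cyclohexa-1,4-diene to an arene.

The reacting hydrogens, H5 and H4, sit on the two methylene carbons of the ring, C5 and C4. Each of these carbons bears one further hydrogen, which carries no label and stays in place. The neighbours of C5 are C3 and C7; the neighbours of C4 are C9 and C10. A methyl group stands on C9 and a benzyl group on C7, while C3 and C10 each bear one hydrogen. C5 is therefore bonded to the carbon that bears the benzyl group, and C4 to the carbon that bears the methyl group. The ring of the diene has six carbons, and its two double bonds are C3-C9 and C7-C10. Two ring atoms separate C5 from C4 along either side of the ring, and the same is true of C9 and C7. The phenyl ring of the benzyl group and the methylene link that joins it to C7 carry no label, and none of their bonds changes.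

Two bonds break, C5-H5 and C4-H4, and one forms, H5-H4. No carbon-carbon bond breaks or forms, and the ring keeps its six atoms. Within the ring, C5-C3, C5-C7, C9-C4 and C4-C10 gain double-bond character, while C3-C9 and C7-C10 give up double-bond character. The product has a new benzene ring, built from the six labelled carbons, beside the phenyl ring; C5 and C4 now bear one hydrogen each, and C9 and C7 keep the methyl and benzyl groups.

Both barriers count from the reactant at its lowest located minimum, at B3LYP-D3(BJ)/def2-SVP, with geometries and harmonic frequencies of that level, as an ideal gas at 298.15 K and 1 atm; in this class one molecule passes through the saddle point. A Gibbs free energy of activation adds to the electronic barrier the changes in zero-point energy, thermal enthalpy and, times minus the temperature, entropy. This reaction's barrier: 47.2 kcal/mol in electronic energy, 43.0 kcal/mol in free energy; the correction is -4.2 kcal/mol. Over 74 counted reactions of the class: a median of -4.0 kcal/mol, -4.3 kcal/mol to -3.5 kcal/mol for four in five; here it lies inside that range. Taking 4.0 kcal/mol off the electronic barrier of each of these reactions gave the one in free energy to within 0.5 kcal/mol in at least four cases in five: the margin to keep. For this reaction the median correction gives 43.2 kcal/mol, the computed barrier 43.0 kcal/mol: a gap of 0.2 kcal/mol, inside the margin.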